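The methoxymethyl member is `CC(=O)[CH:4]=[N+:9]=[N-:1].COC[C:5]#[CH:8]>>COC[C:5]1=[CH:8][C@H:4](C(C)=O)[N:9]=[N:1]1`, and the cyclopropyl member is `CC(=O)[CH:4]=[N+:9]=[N-:1].C1CC1[C:5]#[CH:8]>>CC(=O)[C@@H:4]1[N:9]=[N:1][C:5](C2CC2)=[CH:8]1`.

The two reactions shown share their class: either one, taken from left to right as drawn, is a 1,3-dipolar cycloaddition of a diazo compound to an alkyne.

The two reactions differ in one group: the methoxymethyl member carries a methoxymethyl group on C5 where the cyclopropyl member carries a cyclopropyl group. On the left-hand side of each stand two separate molecules. One is the same diazo compound in both members, `CC(=O)[CH:4]=[N+:9]=[N-:1]`, whose C4 bears an acetyl group and a hydrogen and is doubly bonded to N9, with N9 doubly bonded to N1; N9 carries the formal positive charge and N1 the negative one. The other is an alkyne, `[CH:8]#[C:5]COC` in the methoxymethyl member and `[CH:8]#[C:5]C1CC1` in the cyclopropyl member, with the triple bond C8-C5 and a hydrogen on C8. On the right-hand side of each stands one neutral molecule, a ring of five atoms: C4, N9, N1, C5 and C8. Two bonds form, C4-C8 and N1-C5. C4-N9 drops to a single bond, and C8-C5 is a double bond on the right-hand side. No formal charge remains. The changed group sits directly on C5, an atom whose bonds change, on both sides: on an alkyne carbon on the left-hand side, and on the ring carbon bonded to N1 on the right-hand side.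

The four numbers rest on the structures optimised at B3LYP-D3(BJ)/def2-SVP, on which the harmonic frequencies are computed at the same level; lower means more negative or less positive, and a lower member is named only where the two differ by more than 1.0 kcal/mol; a reaction energy is, for both members, the difference between the separate, relaxed molecules of the two sides, left-hand side subtracted from right-hand side; neither the level nor the medium changes: each number is a reaction energy at B3LYP-D3(BJ)/def2-SVP in the gas phase; each free energy is that of ideal gases at 1 atm and 298.15 K; two molecules end as one in both reactions: translation and rotation are given up for vibration, a loss of entropy that the free energy counts and the electronic energy does not.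

For the reaction energy in electronic energy the calculation returns -47.9 kcal/mol for the methoxymethyl member and -46.3 kcal/mol for the cyclopropyl member; the two differ by 1.6 kcal/mol, with the methoxymethyl member the lower.

The reaction energies in free energy are -30.8 kcal/mol (the methoxymethyl member) and -29.7 kcal/mol (the cyclopropyl member), so that the methoxymethyl member lies 1.1 kcal/mol lower.

The difference, the cyclopropyl member's reaction energy less the methoxymethyl member's, is what a formal exchange would cost or give: the cyclopropyl member's reaction forwards together with the methoxymethyl member's backwards.

The methoxymethyl member's reaction energy shifts by +17.1 kcal/mol between electronic energy and free energy; the cyclopropyl member's shifts by +16.6 kcal/mol: the difference goes from +1.6 kcal/mol to +1.1 kcal/mol, a change of 0.5 kcal/mol.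

The count for this class covers 566 pairs built from 491 reactions: this change of the kind of energy shifts a reaction energy by 17.7 kcal/mol and the difference within a pair by 0.6 kcal/mol, median sizes; in eight pairs out of ten the difference changes by at most 1.3 kcal/mol; a lower member is named in electronic energy in 448 pairs; in free energy that member stays lower in 392, gives way in none, and the call is too close in 56; this pair was itself counted for the class.

On a further pair from this class, estimate the difference in free energy by the one in electronic energy; eight times out of ten the two lie within 1.3 kcal/mol; of the 448 ranked pairs the ranking survives in 392; single reaction energies are shifted at least twice as much, 17.7 kcal/mol against 0.6 kcal/mol in the median; the accuracy of the harmonic treatment is not what these counts test.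

Held against that rule, this pair's difference changes by 0.5 kcal/mol, within the rule's 1.3 kcal/mol; the methoxymethyl member stays the lower member, in electronic energy and in free energy.

How often such an estimate holds was counted on some computed cases of the class; for further cases it may hold less often.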